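`C[C:4]([C:3](=O)[CH3:7])=[C:1](C)C`

The reactant `C[C:3](=[O:9])[C:4](C)=[C:1](C)C` is an enone whose skeleton carries methyl groups wherever a hydrogen might stand. C3 bears the carbonyl oxygen O9 and a methyl group, which the second channel labels C7. C4 is bonded to C3, carries one methyl group and is doubly bonded to C1. C1 carries two methyl groups. Two rearrangements of this one molecule are set side by side here, and each gives a single product molecule.

In channel 1, `C[C:3](=[O:9])[C:4](C)=[C:1](C)C>>C[C:3]1=[C:4](C)[C:1](C)(C)[O:9]1`, C1-O9 forms and a ring closes. In the drawn structures C4-C1 drops to a single bond, C3-C4 rises to a double bond and C3-O9 drops to a single bond. The product `CC1=C(C)C(C)(C)O1` is a ring of four atoms that holds one oxygen and one double bond.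

In channel 2, `C[C:4]([C:3](=O)[CH3:7])=[C:1](C)C>>C[C:4](=[C:3]=O)[C:1](C)(C)[CH3:7]`, the methyl carbon changes its partner: C7-C3 breaks and C7-C1 forms. C3-C4 rises to a double bond and C4-C1 drops to a single bond. The product `C[C:4](=[C:3]=O)[C:1](C)(C)[CH3:7]` is a ketene with a tert-butyl group on C4. At each saddle point the reacting atoms form a ring of four atoms.

From the structures alone, the forecaster reasoned that the closure of channel 1 would reorganise its electrons smoothly. It thought that the closing motion would have to rise above a ring product lying above the open enone. For channel 2 the forecaster pictured a methyl group bridging two carbons through a stretched bond. It reasoned that parting with the old carbon-carbon bond while the new one was poorly formed should carry an intrinsic cost. The forecaster expected that channel 1 would have the lower barrier, with a wide gap between the two.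

For the energies, the level is B3LYP-D3/TZVP in the gas phase and the energies are given in electronic energy, unless something else is named; a barrier is counted from the reactant as the data set optimised it on its own. The energies are the RGD1 data set's own, at B3LYP-D3/TZVP; the set assigned each saddle point to its reaction with a trained classifier and reports no path followed from any of them at a DFT level; bond orders and charges are ours, at B3LYP-D3(BJ)/def2-SVP on the data set's geometries. On the two barriers, the blind forecast that channel 1 would have the lower barrier holds: the barrier in electronic energy at B3LYP-D3/TZVP in the gas phase (above the reactant as the data set optimised it on its own) on channel 1, 44.2 kcal/mol, is lower than that on channel 2, 78.3 kcal/mol. As for the size of the separation, the blind forecast of 25.0 kcal/mol for the gap by which channel 1 would lie below the other, both barriers taken in electronic energy at B3LYP-D3/TZVP in the gas phase (above the reactant as the data set optimised it on its own), came out 9.1 kcal/mol too small.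

The saddle points can then be examined bond by bond; charges are IAO charges and bond orders are Wiberg bond orders in the IAO basis, at B3LYP-D3(BJ)/def2-SVP on the data set's geometries. For the ring closure, C1-O9 has made 44% of its change in bond order at the transition state of channel 1. The two atoms of that bond carry 0.26 e on C1 and -0.50 e on O9. For the methyl shift, C7-C1 has made 37% of its change in bond order at the transition state of channel 2, and C7-C3 has made 53% of its change in bond order. The migrating carbon and its two partners carry -0.53 e on C7, 0.36 e on C3 and 0.21 e on C1. Regarding position, the transition state is central in both channels.

The product sides come next: the reaction energy in electronic energy at B3LYP-D3/TZVP in the gas phase (between the molecules of the two sides, each as the data set optimised it on its own) on channel 2, 5.0 kcal/mol, is lower than that on channel 1, 18.9 kcal/mol.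

What remains is the outcome. In the calculation, the barrier in electronic energy at B3LYP-D3/TZVP in the gas phase (above the reactant as the data set optimised it on its own) of channel 2 lies 34.1 kcal/mol above that of channel 1. No winner is named among these channels: the data set holds further channels from this reactant that are not told here.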